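`C[C:1]1=[CH:2][C:7](=[O:6])[N:8](C)C1O`

Two bonds carry this step. N8-C1 forms and N8-C7 breaks. Both involve the same nitrogen, which leaves the carbonyl carbon and lands on the ring carbon that bears the methyl group.

The starting material `C[C:1]1=[CH:2][C:7](=[O:6])[N:8](C)C1O` is a five-membered ring. In it N8 is bonded to the carbonyl carbon C7, C7 is bonded to C2, and C2 is double-bonded to C1. The ring is completed by the carbon that carries the hydroxyl group, which sits between C1 and N8. In the product `C[C:1]1([CH:2]=[C:7]=[O:6])C(O)[N:8]1C` that carbon, C1 and N8 make up a three-membered ring. C1 now carries a side chain in which C2 is double-bonded to C7 and C7 is double-bonded to O6. Along the way C1-C2 drops to a single bond and C7-C2 rises to a double bond. At the saddle point the reacting atoms form a ring of four atoms.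

The saddle point and the minima on both sides of it were optimised at B3LYP-D3(BJ)/def2-SVP, and the other levels were applied as single points on those geometries. A chemist who finds a barrier quoted for a step like this wants to know what the figure is tied to. How much does the barrier move when the level is changed? Does the dispersion term matter for it? And how high is the climb in the end?

The conventions come before any energy: the level is B3LYP-D3(BJ)/def2-SVP in the gas phase and the energies are given in electronic energy, unless something else is named; a barrier is counted from the minimum at the reactant end of the path.

The dispersion term is taken up at the outset, and here the calculation gives a plain result: at B3LYP-D3(BJ)/def2-SVP, in electronic energy, the D3(BJ) dispersion term moves the barrier, counted from the minimum at the reactant end of the path, by 0.2 kcal/mol, which counts as about the same. Next comes a change of level on the same set of structures, where the calculation finds that going from B3LYP-D3(BJ)/def2-SVP to M06-2X/def2-TZVP//B3LYP-D3(BJ)/def2-SVP, in electronic energy in the gas phase, moves the barrier, counted from the minimum at the reactant end of the path, by 0.2 kcal/mol, which counts as about the same. The remaining level is treated in the same way, and the calculation finds that going from B3LYP-D3(BJ)/def2-SVP to ωB97M-V/def2-TZVP//B3LYP-D3(BJ)/def2-SVP, in electronic energy in the gas phase, moves the barrier, counted from the minimum at the reactant end of the path, by 0.6 kcal/mol, which counts as about the same.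

Now the cost of getting from one end of the path to the other. At the geometry's own level the calculation gives a 53.4 kcal/mol reaction energy in electronic energy between the minima at the two ends of the path at B3LYP-D3(BJ)/def2-SVP in the gas phase. With the dispersion term left out it gives a 53.1 kcal/mol reaction energy in electronic energy between the minima at the two ends of the path at B3LYP/def2-SVP//B3LYP-D3(BJ)/def2-SVP in the gas phase. The next level gives a 48.2 kcal/mol reaction energy in electronic energy between the minima at the two ends of the path at M06-2X/def2-TZVP//B3LYP-D3(BJ)/def2-SVP in the gas phase. The remaining one gives a 50.5 kcal/mol reaction energy in electronic energy between the minima at the two ends of the path at ωB97M-V/def2-TZVP//B3LYP-D3(BJ)/def2-SVP in the gas phase.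

That leaves the barriers themselves, and the calculation finds that with the saddle point and the minima on both sides kept as optimised at B3LYP-D3(BJ)/def2-SVP, the barrier in electronic energy above the minimum at the reactant end of the path in the gas phase comes to 75.4 kcal/mol at B3LYP-D3(BJ)/def2-SVP, 75.6 kcal/mol at B3LYP/def2-SVP, 75.6 kcal/mol at M06-2X/def2-TZVP and 74.9 kcal/mol at ωB97M-V/def2-TZVP.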